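As drawn, the reaction joins two small molecules, `C[N-:2][N+:3]#[C:9]C(F)(F)F` and `CCC[C:5](C)=[CH2:8]`. In the nitrogen compound, N2, N3 and C9 form a chain: N2 carries a methyl group and a formal negative charge, N3 carries a formal positive charge, and C9 carries the trifluoromethyl group. In the alkene, the double bond links C8, a bare methylene end, to C5, which carries a methyl group and a propyl group. The reacting ends are thus N2 and C9 on one molecule, C8 and C5 on the other.

Each end of one molecule can meet either end of the other, and the two orientations give two paths. The path called substituted carbon at nitrogen is drawn as `C[N-:2][N+:3]#[C:9]C(F)(F)F.CCC[C:5](C)=[CH2:8]>>CCC[C@:5]1(C)[N:2](C)[N:3]=[C:9](C(F)(F)F)[CH2:8]1`: its new bonds are C9-C8 and N2-C5, and C5 ends up bonded to N2. The path called substituted carbon at carbon is drawn as `C[N-:2][N+:3]#[C:9]C(F)(F)F.CCC[C:5](C)=[CH2:8]>>CCC[C@:5]1(C)[C:9](C(F)(F)F)=[N:3][N:2](C)[CH2:8]1`: its new bonds are C9-C5 and N2-C8, and C5 ends up bonded to C9. Each product holds a ring of five atoms as drawn, and the trifluoromethyl group stays on C9 in both.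

The forecaster reasoned that the frontier orbital of the nitrogen compound would be concentrated on C9 and that the trifluoromethyl group would make that carbon still more important in its new bond. The forecaster reasoned that the orbital of the alkene would be largest at C8, and that matching the two large ends would pair C9 with C8. The forecaster argued that an encounter between C9 and C5 with its two alkyl groups would be unfavourable, while C9 would meet no such obstacle at the bare C8. The forecaster expected that the substituted carbon at nitrogen path would have the lower barrier. The forecaster judged that the two effects would reinforce each other and that the separation would be clear, and it guessed a definite value for the gap.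

For the two barriers, what follows is electronic energy at ωB97M-V/def2-TZVP on geometries from B3LYP-D3(BJ)/def2-SVP in the gas phase, with each barrier counted from the separated molecules, wherever nothing else is named. On the ordering of the paths, the blind forecast that the substituted carbon at nitrogen path would have the lower barrier holds: the barrier in electronic energy above the separated molecules at ωB97M-V/def2-TZVP//B3LYP-D3(BJ)/def2-SVP in the gas phase on the substituted carbon at nitrogen path, 6.7 kcal/mol, is lower than that on the substituted carbon at carbon path, 9.0 kcal/mol. The blind forecast of 4.0 kcal/mol for the gap by which the substituted carbon at nitrogen path would lie below the other, both barriers taken in electronic energy above the separated molecules at ωB97M-V/def2-TZVP//B3LYP-D3(BJ)/def2-SVP in the gas phase, came out 1.7 kcal/mol too large, which counts as a hit. Set side by side, the substituted carbon at nitrogen path is favoured over the substituted carbon at carbon path, of the paths computed, and the barrier in electronic energy above the separated molecules at ωB97M-V/def2-TZVP//B3LYP-D3(BJ)/def2-SVP in the gas phase of the substituted carbon at carbon path lies 2.3 kcal/mol above that of the substituted carbon at nitrogen path. For comparison, the barrier in electronic energy above the separated molecules at B3LYP-D3(BJ)/def2-SVP in the gas phase on the substituted carbon at nitrogen path, 1.8 kcal/mol, is lower than that on the substituted carbon at carbon path, 3.4 kcal/mol. On the product side, the reaction energy in electronic energy between the separate, relaxed molecules of the two sides at ωB97M-V/def2-TZVP//B3LYP-D3(BJ)/def2-SVP in the gas phase on the substituted carbon at carbon path, -72.7 kcal/mol, is higher than that on the substituted carbon at nitrogen path, -74.8 kcal/mol.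

The transition states come next. Bond orders are Wiberg bond orders in the IAO basis and charges are IAO charges, at B3LYP-D3(BJ)/def2-SVP. In the calculation, the transition state is early in both paths. Turning to the new bonds, C9-C8 has made 25% of its change in bond order at the transition state of the substituted carbon at nitrogen path, and N2-C5 has made 14% of its change in bond order. On the rival path, C9-C5 has made 24% of its change in bond order at the transition state of the substituted carbon at carbon path, and N2-C8 has made 21% of its change in bond order.

The charges at these saddle points start with the carbon that carries the trifluoromethyl group: the charge on C9 at the transition state of the substituted carbon at nitrogen path, -0.08 e, and that at the transition state of the substituted carbon at carbon path, -0.09 e, are about the same. Among the alkene carbons, the calculation has C8 with a charge of -0.32 e at the transition state of the substituted carbon at nitrogen path beside C5 with a charge of 0.07 e. The rival saddle point has C8 with a charge of -0.30 e at the transition state of the substituted carbon at carbon path beside C5 with a charge of 0.03 e. At the nitrogen that carries the methyl group, the charge on N2 at the transition state of the substituted carbon at carbon path, -0.16 e, is more positive than that at the transition state of the substituted carbon at nitrogen path, -0.20 e. Does the charge on N2 go along with the barrier here? In this pair the lower barrier in electronic energy above the separated molecules at ωB97M-V/def2-TZVP//B3LYP-D3(BJ)/def2-SVP in the gas phase goes with the more negative charge on N2 at the transition state.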